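Question: for the reaction `C[C:1]#[C:3]C.C[NH:6][CH3:8]>>C[N:6]=[CH2:8].C/[CH:1]=[CH:3]\C`, what does a forecast made from the structures alone say about the barrier, the position of H8 and the look of the transition state, and what does the calculation give on each point?

The forecaster thought at once of a double transfer of hydrogen through one cyclic arrangement. The drawn structures show what has to happen. H8 leaves C8 and H6 leaves N6. Both hydrogens end on the carbons of the triple bond, the former H8 on C1 and the former H6 on C3. The products are an imine and the cis alkene. The reacting atoms H8, C1, C3, H6, N6 and C8 form a ring of six atoms at the transition state.

On the barrier, the forecaster reasoned that the step should release some energy overall. It argued that adding hydrogen to a triple bond should give back more than taking hydrogen from an amine costs. The forecaster judged, however, that the amine's bonds to hydrogen are strong and that no special driving force would help, so a high barrier was expected. The methyl groups on the alkyne were expected to add something to the barrier.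

On the geometry, the forecaster reasoned that C8-H8 is stiff and that its departure would get less assistance than that of the hydrogen on nitrogen. It therefore expected C8-H8 to be stretched at the transition state, with H8 still expected closer to C8 than to C1. As a whole the structure was expected to stand midway between the two ends, with each hydrogen transfer expected to be partly advanced.

Now the calculation. For naming the molecules, partner A is `C[NH:6][CH3:8]`, which bears H6, N6, H8 and C8, and partner B is `C[C:1]#[C:3]C`, which bears C1 and C3. The geometry comes before any energy. In the amine, the bond that gives up H8 starts with a C8-H8 distance of 1.11 Å at the reactant end of the path, and the optimised saddle point has a C8-H8 distance of 1.35 Å at the transition state. The forecast of 1.30 Å for C8-H8 was 0.05 Å too short, which counts as a hit. On the other side of the same hydrogen stands the new bond to the alkyne carbon, for which the saddle point shows an H8-C1 distance of 1.37 Å, on the way to an H8-C1 distance of 1.10 Å at the product end of the path. On that distance, the blind forecast of 1.50 Å for H8-C1 at the transition state was 0.13 Å too long, which counts as a hit. The second hydrogen completes the ring, with an N6-H6 distance of 1.19 Å and an H6-C3 distance of 1.47 Å.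

How far have the bonds come at this point? A convention is needed here: bond orders are Wiberg bond orders in the IAO basis and charges are IAO charges, at B3LYP-D3(BJ)/def2-SVP. For the hydrogen from carbon, C8-H8 stands at 48% of its change in bond order at the transition state, and H8-C1 stands at 47% of its change in bond order. For the hydrogen from nitrogen, N6-H6 stands at 37% of its change in bond order, and H6-C3 stands at 35% of its change in bond order. The heavy atoms of the ring show C8-N6 with a bond order of 1.31 and C3-C1 with a bond order of 2.24. Over the whole set, on average the four forming and breaking bonds stand at 42% of their change in bond order. Regarding where the saddle point lies between the two ends, the blind forecast that the transition state would be central holds: the transition state is central.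

What remains is the energy. Throughout, energies are given in electronic energy at ωB97M-V/def2-TZVP//B3LYP-D3(BJ)/def2-SVP in the gas phase, unless something else is named, and a barrier is counted from the complex of the two partners. The step as a whole comes with a reaction energy of -11.9 kcal/mol in electronic energy between the minima at the two ends of the path at ωB97M-V/def2-TZVP//B3LYP-D3(BJ)/def2-SVP in the gas phase. A second functional on the same geometries yields a 48.6 kcal/mol barrier in electronic energy above the complex of the two partners at M06-2X/def2-TZVP//B3LYP-D3(BJ)/def2-SVP in the gas phase. The climb to the saddle point is a 48.2 kcal/mol barrier in electronic energy above the complex of the two partners at ωB97M-V/def2-TZVP//B3LYP-D3(BJ)/def2-SVP in the gas phase. The blind forecast of 48.0 kcal/mol for the barrier in electronic energy above the complex of the two partners at ωB97M-V/def2-TZVP//B3LYP-D3(BJ)/def2-SVP in the gas phase was 0.2 kcal/mol too low, which counts as a hit.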